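Start with the reaction as drawn: `C[Se@@:2](=[O:5])[CH2:3]/[CH:6]=[CH:1]/c1ccoc1>>C[Se:2][O:5][C@@H:1](c1ccoc1)[CH:6]=[CH2:3]`. What sits on the reacting atoms? Se2 carries a methyl group, O5 through a drawn double bond, and the methylene carbon C3. C3 is joined to C6, and C6 is joined to C1 by a double bond, drawn trans. C1 carries one hydrogen and a furan ring. That ring has five members, four carbons and one oxygen, and C1 is bonded to a ring carbon that has no bond to the ring oxygen. As drawn, selenium is a stereocentre in the starting molecule.

The step drawn here, read from left to right, is a [2,3]-sigmatropic rearrangement of an allylic sulfoxide or selenoxide (the Mislow-Evans type).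

Which bonds change? Read along the chain O5, Se2, C3, C6, C1, and you have all the reacting atoms in a row. Its two ends meet: C1-O5 forms, a new bond between the oxygen and the carbon that bears the furan ring. C3-Se2 breaks, and the methylene carbon is parted from selenium. That is one bond made and one bond broken. What happens to the three bonds that remain? Se2-O5 drops to a single bond. C1-C6 drops to a single bond, and C6-C3 rises to a double bond. The methyl group and the furan ring stand on no list of changing bonds. What do the reacting atoms form at the saddle point? C1, C6, C3, Se2 and O5 form a ring of five atoms there. And what is new in the product, `[CH2:3]=[CH:6][C@@H:1]([O:5][Se:2]C)c1ccoc1`? C1 is now a stereocentre that bears O5, C3 is a terminal methylene carbon, and Se2 has the methyl group and O5 as its only two neighbours.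

B3LYP-D3(BJ)/def2-SVP, gas phase, for energies, geometries and harmonic frequencies alike; in this class one molecule passes through the saddle point, and both barriers count from the reactant at its lowest located minimum. Vibrations keep half a quantum each even at absolute zero: the zero-point energy; its change on the way to the saddle point goes into the barrier. 8.5 kcal/mol in electronic energy, 8.0 kcal/mol with zero-point energy: a correction of -0.5 kcal/mol. In the 114 reactions counted for this class the median correction is -0.7 kcal/mol, four in five from -1.0 kcal/mol to -0.5 kcal/mol. For a further reaction of the class: its electronic barrier less 0.7 kcal/mol, margin 0.3 kcal/mol: enough in at least four of five counted reactions. Here: 8.5 kcal/mol less 0.7 kcal/mol leaves 7.8 kcal/mol, against 8.0 kcal/mol computed: 0.2 kcal/mol apart, inside the margin. This step's electronic barrier is better taken from ωB97M-V/def2-TZVP, which on the same geometries gives 16.5 kcal/mol.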